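Which bonds have to be made and broken in the step `C[C:3](C)=[C:5]=O.C[Si](C)(C)[C:6]#[CH:4]>>C[Si](C)(C)[C:6]1=[CH:4][C:3](C)(C)[C:5]1=O`? As drawn, from left to right, this step is a [2+2] cycloaddition of a ketene with an alkyne to a cyclobutenone. C3-C4 and C5-C6 are the two bonds to be made, and none is broken outright: C3-C5 drops to a single bond, and C6-C4, triple in the alkyne, is a double bond in the product. The ketene `C[C:3](C)=[C:5]=O` is a chain of three atoms, C3, C5 and the oxygen, joined by two double bonds. C3 carries two methyl groups, and C5 has no substituent beyond the oxygen. The alkyne `[CH:4]#[C:6][Si](C)(C)C` has a hydrogen on its end carbon C4 and a trimethylsilyl group on C6. The product `C[C:3]1(C)[CH:4]=[C:6]([Si](C)(C)C)[C:5]1=O` has a ring of four carbon atoms. Its new bond C3-C4 links the carbon with the two methyl groups to the carbon with the hydrogen, and its new bond C5-C6 links the carbon with the oxygen to the carbon with the trimethylsilyl group. The zero of every barrier is the separated molecules; all barriers rest on electronic energies from B3LYP-D3(BJ)/def2-SVP; every structure stays as optimised in the gas phase; a solvent model changes the energy alone. This step has a barrier of 20.8 kcal/mol in the gas phase and one of 18.9 kcal/mol in a conductor-like polarizable continuum model of acetonitrile; that makes a shift of -1.9 kcal/mol. Taking the 80 counted steps of the class together, the shifts centre on a median of -1.7 kcal/mol, with eight of ten inside -3.2 kcal/mol to -0.4 kcal/mol; this step, itself counted, lies within that span. As for a further step of this class, to get the barrier in the conductor-like model of acetonitrile, take 1.7 kcal/mol off the one in the gas phase, plus or minus 1.5 kcal/mol, the span's greatest distance from the median; no error of a continuum model is in that margin, only the spread of the shift; at 1.5 kcal/mol the margin is over half of the median's 1.7 kcal/mol: the rule says which way the barrier shifts rather than how far. This step's barrier by the rule is 20.8 kcal/mol less 1.7 kcal/mol, which is 19.1 kcal/mol, while the conductor-like model of acetonitrile gives 18.9 kcal/mol; the two lie 0.2 kcal/mol apart, inside the margin; with nothing taken off the gap would be 1.9 kcal/mol.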